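`[CH:8]#[N+:6][CH2-:7].CC(=O)N(C)[C:9](C)=[CH2:2]>>CC(=O)N(C)[C@@:9]1(C)[CH2:7][N:6]=[CH:8][CH2:2]1`

`[CH:8]#[N+:6][CH2-:7].C[C:9](C=O)=[CH2:2]>>C[C@:9]1(C=O)[CH2:7][N:6]=[CH:8][CH2:2]1`

The pair shown is made of two reactions of a single class: each time, from left to right as drawn, a 1,3-dipolar cycloaddition of a nitrile ylide to an alkene.

Both the acetyl(methyl)amino member and the formyl member start from the same nitrile ylide, `[CH:8]#[N+:6][CH2-:7]`, with its chain of C8, N6 and C7. Both also use an alkene whose end carbon, C2, is double-bonded to C9, and C9 carries a methyl group. On the left-hand side of each reaction, these are two separate molecules. On the right-hand side stands one molecule, built around a five-membered ring. Reading round that ring gives C9, C7, N6, C8 and C2.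

The right-hand side has two bonds that the left-hand side lacks: C8-C2 and C7-C9. C2-C9 drops to a single bond. The carbon-nitrogen triple bond of the ylide is a double bond in the ring, and the formal charges of the ylide are gone. No link between two atoms is lost altogether.

The one thing I swap is the group on C9: an acetyl(methyl)amino group, attached through its nitrogen, in the acetyl(methyl)amino member, and a formyl group, attached through its carbon, in the formyl member. On the left-hand side this group stands directly on C9, one of the two alkene carbons, with C2 as its neighbour. On the right-hand side it stands directly on C9 again, now a ring carbon bonded to C2 and C7.

The four numbers rest on the structures optimised at B3LYP-D3(BJ)/def2-SVP, on which the harmonic frequencies are computed at the same level; which member has the lower, that is the more negative, reaction energy is said only for differences above 1.0 kcal/mol; neither the level nor the medium changes: each number is a reaction energy at B3LYP-D3(BJ)/def2-SVP in the gas phase; one definition serves both members: right-hand side less left-hand side, taken between the separate, relaxed molecules of the two sides; the conditions behind a free energy are an ideal gas at 1 atm for each molecule, and 298.15 K; a product that is one molecule has less free motion than the two reactants had, and only the free energy counts that loss of entropy.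

The reaction energies in electronic energy are -65.7 kcal/mol (the acetyl(methyl)amino member) and -65.7 kcal/mol (the formyl member): to the tenth the two values agree, too close to call.

In free energy the acetyl(methyl)amino member shows a reaction energy of -45.1 kcal/mol, the formyl member one of -46.9 kcal/mol; the formyl member's reaction energy is the lower of the two, by 1.8 kcal/mol.

The difference, the formyl member's reaction energy less the acetyl(methyl)amino member's, is itself a reaction energy: that of a formal exchange, the formyl member's reaction run forwards and the acetyl(methyl)amino member's run backwards.

From electronic energy to free energy, +20.6 kcal/mol is the shift of the acetyl(methyl)amino member's reaction energy and +18.8 kcal/mol that of the formyl member's; the difference reads 0.0 kcal/mol in electronic energy and -1.8 kcal/mol in free energy and so changes by 1.8 kcal/mol.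

The count for this class covers 149 pairs built from 176 reactions: 0.6 kcal/mol is the median size of a difference's change, 19.3 kcal/mol that of a reaction energy's shift; in eight pairs out of ten the change is 1.0 kcal/mol or less; ranking is possible in electronic energy for 115 pairs: in free energy the ranking comes out the same in 103, opposite in none, too close to call in 12; this pair is one of the pairs counted for the class.

If a further pair from the class is to be judged, the difference in free energy can be put equal to the one in electronic energy, a rule that is off by 1.0 kcal/mol or less eight times out of ten; in 103 of the 115 ranked pairs the lower member stays the same; for a single reaction energy the median shift is 19.3 kcal/mol: at least twice a difference's 0.6 kcal/mol; the accuracy of the harmonic treatment is not what these counts test.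

This pair: a change of 1.8 kcal/mol in the difference, outside the 1.0 kcal/mol that covers eight pairs in ten; and a ranking is possible in free energy (the formyl member lower) but not in electronic energy.

How often such an estimate holds was counted on some computed cases of the class; for further cases it may hold less often.

With the geometries unchanged, a better level, ωB97M-V/def2-TZVP, gives electronic reaction energies of -72.7 kcal/mol for the formyl member and -72.9 kcal/mol for the acetyl(methyl)amino member.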